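`C=C(C)[N:3](O)[CH2:9][CH2:7]C`

N3 carries a hydroxyl group, an isopropenyl group and a propyl chain; C9 is the chain carbon bound to N3, and C7 is its neighbour along the chain: `C=C(C)[N:3](O)[CH2:9][CH2:7]C>>[H]/[C-:9]=[N+:3](\O)C(=C)C.C[CH3:7]`. The steps of one class all share one pattern of changing bonds between the same elements; in this step a carbon-hydrogen bond forms, a carbon-carbon bond breaks, a carbon-hydrogen bond breaks and a carbon-nitrogen single bond becomes a double bond; the members are steps that start from one molecule, taken from two public data sets and computed anew. In the steps of one class the same bonds change and the same ones share an atom; the members have at most 10 non-hydrogen atoms. Reactant first, for my own reference: one neutral open-chain molecule, with nitrogen as its branch point. C9 is a methylene carbon bearing H9 and one other hydrogen, bound to N3 on one side and C7 on the other. C7 is a methylene carbon too, and it carries the chain's terminal methyl group. H9 is the atom that changes partner: C9-H9 breaks and C7-H9 forms. C9-C7 breaks in the same step, and the chain ends up in two parts. At the saddle point C9, C7 and H9 make up a three-membered ring, and N3 lies outside it. One product is ethane, `C[CH3:7]`, where C7 now bears three hydrogens, the former H9 among them, beside its methyl group. In the other product, `[H]/[C-:9]=[N+:3](\O)C(=C)C`, C9-N3 rises to a double bond. C9 now bears one hydrogen and a formal negative charge, and N3 bears a formal positive charge. Measured from the minimum at the reactant end of the path, the two barriers share one level, B3LYP-D3(BJ)/def2-SVP in the gas phase, which also gave geometries and harmonic frequencies; in this class one molecule passes through the saddle point. The zero-point energy is the vibrational energy left at absolute zero; the saddle point's share less the starting point's is added to the electronic barrier. -5.3 kcal/mol: that is the correction of this step, whose barrier is 74.7 kcal/mol in electronic energy and 69.4 kcal/mol with zero-point energy. Four in five of 89 counted steps of the class show a correction from -5.6 kcal/mol to -4.2 kcal/mol, median -5.0 kcal/mol; this step's correction lies inside that range. With only the electronic barrier of a further step in hand: take off 5.0 kcal/mol, keep 0.8 kcal/mol as margin; at least four of five counted steps lay inside. What the median correction gives here, 69.7 kcal/mol, misses the computed 69.4 kcal/mol by 0.3 kcal/mol: inside the margin.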